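Which bonds have to change in `O=c1o[cH:7][cH:3][cH:2][cH:4]1.CNC(=O)[CH:9]=[CH2:6]>>CNC(=O)[C@@H:9]1[C@@H:7]2OC(=O)[C@@H:4]([CH:2]=[CH:3]2)[CH2:6]1`? Two have to be made, C4-C6 and C7-C9, and each joins a ring carbon of `O=c1[cH:4][cH:2][cH:3][cH:7]o1` to a carbon of the double bond of `[CH2:6]=[CH:9]C(=O)NC`. C9 is the carbon that carries the methylamide group, and C6 is the methylene end. Does anything have to break outright? Reading the two sides, nothing does: the ring ester group stays whole and ends up as a bridge between C4 and C7. Four bonds of the drawing lose a double-bond role or take one on elsewhere. C6-C9 drops to a single bond. C4-C2 and C3-C7 each drop to a single bond as well, and C2-C3 rises to a double bond. In `CNC(=O)[C@H:9]1[CH2:6][C@@H:4]2[CH:2]=[CH:3][C@H:7]1OC2=O` the atoms C4, C2, C3, C7, C9 and C6 make up a six-membered ring.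

The step drawn here, read from left to right, is a Diels-Alder reaction of a 2-pyrone with an alkene.

A drawing carries no energy, so what still has to be known? How high is the barrier? What is the reaction energy? And what becomes of each number when the level is changed? The saddle point, which has a carbonyl group turned s-trans to the reacting double bond beside it, and the minima on both sides were optimised at B3LYP-D3(BJ)/def2-SVP, and each further level is a single point on those geometries.

Unless something else is named, an energy here is an electronic energy at B3LYP-D3(BJ)/def2-SVP in the gas phase and a barrier is counted from the separated molecules. For the climb to the saddle point, the calculation arrives at a barrier that comes to 13.5 kcal/mol above the separated molecules, in electronic energy at B3LYP-D3(BJ)/def2-SVP in the gas phase. The whole step, from one side of the arrow to the other, comes out with a reaction energy that comes to -26.8 kcal/mol between the separate, relaxed molecules of the two sides, in electronic energy at B3LYP-D3(BJ)/def2-SVP in the gas phase.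

A barrier is always a barrier at some level, so the sceptic's next question is plain: what does a different level give on these structures? One single point yields a barrier that comes to 13.7 kcal/mol above the separated molecules, in electronic energy at M06-2X/6-31G(d)//B3LYP-D3(BJ)/def2-SVP in the gas phase. Its figure for the whole step is a reaction energy that comes to -33.3 kcal/mol between the separate, relaxed molecules of the two sides, in electronic energy at M06-2X/6-31G(d)//B3LYP-D3(BJ)/def2-SVP in the gas phase. How large is the shift in the barrier? From B3LYP-D3(BJ)/def2-SVP to M06-2X/6-31G(d)//B3LYP-D3(BJ)/def2-SVP the barrier, counted from the separated molecules, moves by 0.2 kcal/mol: the two values count as about the same; both barriers are in electronic energy in the gas phase.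

One further level remains to be asked. Its single point brings a barrier that comes to 16.8 kcal/mol above the separated molecules, in electronic energy at ωB97X-D/def2-SVP//B3LYP-D3(BJ)/def2-SVP in the gas phase. For the whole step it gives a reaction energy that comes to -34.5 kcal/mol between the separate, relaxed molecules of the two sides, in electronic energy at ωB97X-D/def2-SVP//B3LYP-D3(BJ)/def2-SVP in the gas phase. And the shift in the barrier this time? From B3LYP-D3(BJ)/def2-SVP to ωB97X-D/def2-SVP//B3LYP-D3(BJ)/def2-SVP the barrier, counted from the separated molecules, rises by 3.3 kcal/mol; both barriers are in electronic energy in the gas phase.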